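Start with the groups on the reacting atoms, in the step as drawn: `CCO[C@@H:4]([CH:3]=[CH2:6])[O:9][C:5]#[N:7]>>CCO/[CH:4]=[CH:3]\[CH2:6][N:7]=[C:5]=[O:9]`. The step drawn here, read from left to right, is a [3,3]-sigmatropic rearrangement of an allylic cyanate or thiocyanate to an isocyanate or isothiocyanate.

What sits on C4 in the reactant `[CH2:6]=[CH:3][C@@H:4]([O:9][C:5]#[N:7])OCC`? You find one hydrogen, an ethoxy group, the cyanate oxygen O9 and the vinyl group made of C3 and C6, and C4 is a stereocentre as drawn. C6 is the methylene end of that vinyl group, and C5 carries only O9 and N7. Which bonds change? N7-C6 forms and O9-C4 breaks. C3-C6 drops to a single bond and C4-C3 rises to a double bond. N7-C5 drops to a double bond and C5-O9 rises to a double bond. At the saddle point the reacting atoms form a ring of six atoms. And the product `CCO/[CH:4]=[CH:3]\[CH2:6][N:7]=[C:5]=[O:9]`? It is an isocyanate with N7 on the methylene C6, and the ethoxy group stays on C4, now a doubly bonded carbon with one hydrogen.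

Every barrier is taken from the reactant at its lowest located minimum; one level serves throughout, B3LYP-D3(BJ)/def2-SVP, and the energies are electronic; nothing was optimised in a solvent model: the gas-phase geometries are kept, and the energy in such a model is computed on them as they are. This step's barrier stands at 4.2 kcal/mol in a conductor-like polarizable continuum model of acetonitrile and at 3.5 kcal/mol in the SMD (solvation model based on density) continuum model of acetonitrile, a shift of -0.7 kcal/mol with the change of model. Taking the 384 counted steps of the class together, the median shift of the barrier is -0.7 kcal/mol; eight of ten lie between -1.3 kcal/mol and -0.3 kcal/mol; this step is one of the counted; it lies within that span. As for a further step of this class, to get the barrier in the SMD model of acetonitrile, take 0.7 kcal/mol off the one in the conductor-like model of acetonitrile; the margin on that is 0.6 kcal/mol, the span's greatest distance from the median; the margin takes up the spread of the shift: how near a continuum model comes to a real solvent is another matter; at 0.6 kcal/mol the margin is over half of the median's 0.7 kcal/mol: the rule says which way the barrier shifts rather than how far. Put to this step, the rule gives 4.2 kcal/mol less 0.7 kcal/mol, or 3.5 kcal/mol: to the tenth the barrier computed in the SMD model of acetonitrile; without the 0.7 kcal/mol of the rule the gap is 0.7 kcal/mol.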